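On seeing `C[C:5](=O)[N:2](C)[CH2:3][C:4](N)=O` set beside `[CH2:3]=[N:2]C` and `C[C:5](=O)[C:4](N)=O`, the forecaster pictured a single cyclic exchange of bonds among four atoms. As drawn, N2 carries the acetyl carbon C5 and the methylene carbon C3, and C3 carries the carboxamide carbon C4. In the products the N2-C5 bond is lost, the C3-C4 bond is lost, C5-C4 is a new bond, and C3-N2 rises to a double bond. The whole change reads `C[C:5](=O)[N:2](C)[CH2:3][C:4](N)=O>>C[N:2]=[CH2:3].C[C:5](=O)[C:4](N)=O`, and the reacting atoms N2, C3, C4 and C5 make up a ring of four atoms at the transition state.

The forecaster reasoned that an exchange of partial bonds across so small a ring should be intrinsically costly. It reasoned further that the reactant would give up the stabilisation of its acetamide unit when the acyl group leaves nitrogen, and that nothing in the molecule would assist the process. From this the forecaster concluded that the barrier should be very high. The forecaster judged that an imine and a dicarbonyl compound would not be strongly stabilised relative to two amide groups, so the step was expected to cost energy overall. The forecaster inferred that the transition state should therefore be late. It expected the new carbon-carbon contact to be fairly short at that point, and it expected the old bond from nitrogen to the acyl carbon to be considerably stretched.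

The geometry comes before the energy. For the bond that joins the two carbonyl carbons, the optimised saddle point has a C5-C4 distance of 2.13 Å at the transition state, against a C5-C4 distance of 1.55 Å at the product end of the path. On this contact, the blind forecast of 1.95 Å for C5-C4 at the transition state was 0.18 Å too short. The bond from nitrogen to the acetyl carbon starts from an N2-C5 distance of 1.38 Å at the reactant end of the path, and the saddle point shows an N2-C5 distance of 1.60 Å at the transition state. The forecast of 2.05 Å for N2-C5 was 0.45 Å too long. The third bond of the exchange goes from a C3-C4 distance of 1.54 Å at the reactant end of the path to a C3-C4 distance of 2.34 Å at the transition state.

Lengths of different kinds of bond are awkward to set side by side, and bond orders offer a common scale. A word on terms: by bond order is meant the Wiberg bond order in the IAO basis, by charge the IAO charge, at B3LYP-D3(BJ)/def2-SVP. On that scale, C5-C4 has made 39% of its change in bond order at the transition state, and N2-C5 has made 40% of its change in bond order. For the bond between the methylene carbon and the carboxamide carbon, C3-C4 has made 77% of its change in bond order. The link between C3 and N2 has a bond order of 1.44 for C3-N2. The analysis also assigns a synchronicity of 0.76 at the transition state, and along the path the bonds change in one stage. Averaged over the exchange, the three forming and breaking bonds have made 52% of their change in bond order on average at the transition state. As to where the saddle point lies between the two ends, the blind forecast that the transition state would be late does not hold: the saddle point is central.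

The charges on the two carbons of the breaking chain bond can be followed as well. C4 goes from a charge of 0.42 e on C4 at the reactant end of the path to a charge of 0.24 e on C4 at the transition state. C3 goes from a charge of -0.20 e on C3 at the reactant end of the path to a charge of -0.06 e on C3 at the transition state.

What remains is the energy, and a convention is needed for it: unless something else is named, an energy here is an electronic energy at ωB97M-V/def2-TZVP on geometries from B3LYP-D3(BJ)/def2-SVP in the gas phase, and a barrier is counted from the minimum at the reactant end of the path. Between reactant and the pair of products, the calculation finds a reaction energy of 29.6 kcal/mol in electronic energy between the minima at the two ends of the path at ωB97M-V/def2-TZVP//B3LYP-D3(BJ)/def2-SVP in the gas phase. The climb to the four-membered saddle point comes out as a 96.1 kcal/mol barrier in electronic energy above the minimum at the reactant end of the path at ωB97M-V/def2-TZVP//B3LYP-D3(BJ)/def2-SVP in the gas phase. Concerning that height, the blind forecast of 62.0 kcal/mol for the barrier in electronic energy above the minimum at the reactant end of the path at ωB97M-V/def2-TZVP//B3LYP-D3(BJ)/def2-SVP in the gas phase was 34.1 kcal/mol too low.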